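`N#CC[C:6]#[N+:9][S-:2].FC(F)(F)/[N:8]=[CH:3]/c1ccccc1`

One group on C6 is the whole difference between the two reactions: cyanomethyl in one member, methyl in the other. The cyanomethyl member is drawn as `N#CC[C:6]#[N+:9][S-:2].FC(F)(F)/[N:8]=[CH:3]/c1ccccc1>>N#CC[C:6]1=[N:9][S:2][C@H:3](c2ccccc2)[N:8]1C(F)(F)F`, and the methyl member as `C[C:6]#[N+:9][S-:2].FC(F)(F)/[N:8]=[CH:3]/c1ccccc1>>C[C:6]1=[N:9][S:2][C@@H:3](c2ccccc2)[N:8]1C(F)(F)F`. The starting molecules with the carbon-nitrogen-sulfur chain, `N#CCC#[N+][S-]` and `CC#[N+][S-]`, meet the same partner, `FC(F)(F)/N=C/c1ccccc1`.

Two bonds form, C6-N8 and S2-C3. The product of each member carries a five-membered ring with a phenyl group and a trifluoromethyl group on it. The varied group stands on C6, an atom that gains a bond. From C6, the path to S2 runs through N9, and the path to C3 runs through N8.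

How high does the barrier stand in each member, what does each transition state look like, and where does each step end?

Start with the barrier. What follows is electronic energy at ωB97M-V/def2-TZVP on geometries from B3LYP-D3(BJ)/def2-SVP in the gas phase wherever nothing else is named, with each barrier counted from the separated molecules. From the cyanomethyl member to the methyl member the barrier in electronic energy above the separated molecules at ωB97M-V/def2-TZVP//B3LYP-D3(BJ)/def2-SVP in the gas phase goes up by 3.1 kcal/mol, from 0.5 kcal/mol to 3.6 kcal/mol.

Now the transition states, one member beside the other. By bond order is meant the Wiberg bond order in the IAO basis, at B3LYP-D3(BJ)/def2-SVP. The transition state is early in both members.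

C6 carries the varied group. The bond to look at next is C6-N8, and with it the balance between the two new bonds. How far has each member brought them? The two members are about the same in the mean share of their change in bond order that the two forming bonds have made, the share of its change in bond order that C6-N8 has made and the synchronicity, all at the transition state. Inside the cyanomethyl member, C6-N8 and S2-C3 are about equally far along at the transition state of the cyanomethyl member.

That leaves S2-C3, the new bond between the sulfur end and the carbon that bears the phenyl group. How far has this bond come in each member? The share of its change in bond order that S2-C3 has made at the transition state of the cyanomethyl member, 28%, is smaller than that at the transition state of the methyl member, 34%.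

Where does each step end? Both products hold the same ring, with the cyanomethyl or the methyl group on C6. The reaction energy in electronic energy between the separate, relaxed molecules of the two sides at ωB97M-V/def2-TZVP//B3LYP-D3(BJ)/def2-SVP in the gas phase for the cyanomethyl member, -46.6 kcal/mol, is lower than that for the methyl member, -41.2 kcal/mol.

One further question: what do the energies of the geometry calculation itself give for the barrier? The barrier in electronic energy above the separated molecules at B3LYP-D3(BJ)/def2-SVP in the gas phase for the cyanomethyl member, -4.9 kcal/mol, is lower than that for the methyl member, -1.1 kcal/mol.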